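`CC(=O)[C:5]#[N+:4][N-:3]C.N#CC[N:2]=[CH2:6]`

Five atoms make up the ring in which the bonds change here: C5, N4, N3, C6 and N2. The step as drawn is `CC(=O)[C:5]#[N+:4][N-:3]C.N#CC[N:2]=[CH2:6]>>CC(=O)[C:5]1=[N:4][N:3](C)[CH2:6][N:2]1CC#N`. As drawn, from left to right, this step is a 1,3-dipolar cycloaddition of a nitrile imine to an imine. Partner A is `C[N-:3][N+:4]#[C:5]C(C)=O`, which bears N3, N4 and C5, and partner B is `[CH2:6]=[N:2]CC#N`, which bears N2 and C6.

In the product C5 is bonded to N2 and N3 to C6, so two bonds form and the ring closes. C5-N4 drops to a double bond, and N2-C6 drops to a single bond. An acetyl group sits on C5, a methyl group on N3 and a cyanomethyl group on N2, while C6 is a methylene end. N3 carries the formal negative charge and N4 the formal positive one.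

How long are the two forming bonds at the transition state? The optimised structure has C5-N2 at 2.18 Å and N3-C6 at 2.36 Å at the transition state. The ring then closes with a C5-N2 distance of 1.43 Å at the product end of the path and an N3-C6 distance of 1.46 Å.

How far has each bond come? Bond orders are Wiberg bond orders in the IAO basis and charges are IAO charges, at B3LYP-D3(BJ)/def2-SVP. C5-N2 has made 24% of its change in bond order at the transition state, and N3-C6 has made 20% of its change in bond order. Around the ring, the calculation has C5-N4 with a bond order of 1.97, N2-C6 with a bond order of 1.73 and N3-N4 with a bond order of 1.52. The two forming bonds share a synchronicity of 0.92 at the transition state, and the path runs in one stage. The transition state is early.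

Which partner gives up electrons on the way there? Partner A has given up 0.04 e of charge at the transition state, and partner B has taken up 0.04 e of charge at the transition state.

What does it cost to bend each partner into shape? For the energies, the level is ωB97M-V/def2-TZVP//B3LYP-D3(BJ)/def2-SVP in the gas phase and the energies are given in electronic energy, unless something else is named; a barrier is counted from the complex of the two partners. The electronic distortion energy of partner A at B3LYP-D3(BJ)/def2-SVP in the gas phase, 12.2 kcal/mol, is larger than that of partner B, 3.6 kcal/mol. Set against this cost stands an electronic interaction energy of -17.6 kcal/mol between the two distorted partners at the transition state at B3LYP-D3(BJ)/def2-SVP in the gas phase.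

How high is the step, and where does it end? The calculation gives a barrier of 9.4 kcal/mol in electronic energy above the complex of the two partners at ωB97M-V/def2-TZVP//B3LYP-D3(BJ)/def2-SVP in the gas phase. The computed path ends with a reaction energy in electronic energy between the minima at the two ends of the path at ωB97M-V/def2-TZVP//B3LYP-D3(BJ)/def2-SVP in the gas phase that comes to -51.4 kcal/mol.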